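`C/[N:4]=[N+:5](\C)[N-:9]C(=O)C(F)(F)F.N#CC[C:1]#[CH:8]>>C[N:4]1[N:5](C)[N:9](C(=O)C(F)(F)F)[C:1](CC#N)=[CH:8]1`

`CC[N-:9]/[N+:5](C)=[N:4]/C.N#CC[C:1]#[CH:8]>>CC[N:9]1[N:5](C)[N:4](C)[CH:8]=[C:1]1CC#N`

Read from left to right, both reactions drawn here are of one class: each is a 1,3-dipolar cycloaddition of an azimine to an alkyne.

One change between the two drawings: the group on N9. The trifluoroacetyl member has a trifluoroacetyl group there, bound through its carbonyl carbon; the ethyl member has an ethyl group, bound through its methylene carbon. The rest of the two drawings is identical.

Each azimine is a chain of three nitrogens, N4, N5 and N9. N4 carries a methyl group and is double-bonded to N5. N5 carries a second methyl group and the formal plus charge. N9 carries the formal minus charge. The partner is the same terminal alkyne in both members: C8 bears the hydrogen, and C1 bears a methylene group that ends in a cyano group.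

Bonds, the same for both members: N4-C8 forms and N9-C1 forms, which ties the two ends of the chain to the two alkyne carbons. Nothing is drawn as breaking. N4-N5 drops to a single bond, and C8-C1 drops from triple to double. Note to self: the changed group sits directly on N9, one of the atoms that takes a new bond.

Each product is a neutral five-membered ring, running N4, N5, N9, C1, C8, with C8-C1 as its one double bond. The methyl groups, the group on N9 and the cyanomethyl arm all keep their atoms.

Which barrier is the lower is said only for gaps over 1.0 kcal/mol; no structure is optimised anew for either level: the geometries are those of B3LYP-D3(BJ)/def2-SVP; electronic energy and the gas phase apply to every barrier here; both members' barriers are counted from the separated molecules.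

At B3LYP/def2-SVP, the trifluoroacetyl member has a barrier of 11.7 kcal/mol and the ethyl member one of 20.4 kcal/mol; the trifluoroacetyl member's is the lower by 8.7 kcal/mol.

At B3LYP-D3(BJ)/def2-SVP the calculation gives 2.1 kcal/mol for the trifluoroacetyl member and 10.7 kcal/mol for the ethyl member; the trifluoroacetyl member's is the lower by 8.6 kcal/mol.

Set against B3LYP/def2-SVP, B3LYP-D3(BJ)/def2-SVP moves the trifluoroacetyl member's barrier by -9.6 kcal/mol and the ethyl member's by -9.7 kcal/mol; with its sign, as the ethyl member's barrier less the trifluoroacetyl member's, the gap reads +8.7 kcal/mol and then +8.6 kcal/mol: a move of 0.1 kcal/mol.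

Taking the counted pairs of the class together, 354 pairs of 297 reactions, a gap moves by 0.4 kcal/mol in the median where a barrier moves by 8.6 kcal/mol (sizes alone), and by 0.8 kcal/mol or less in eight pairs of ten; the order that is called at B3LYP/def2-SVP, in 214 pairs, stands at B3LYP-D3(BJ)/def2-SVP in 196, is turned round in 2 and is too close to call in 16; the class's count takes in this pair too.

As for a further pair of this class, the gap at B3LYP-D3(BJ)/def2-SVP is estimated as the gap at B3LYP/def2-SVP, plus or minus 0.8 kcal/mol in eight cases of ten; a single barrier is another matter: its median move, 8.6 kcal/mol, is at least twice the gap's, 0.4 kcal/mol; how true either level is lies outside these numbers.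

Here the gap moves by 0.1 kcal/mol, which is within the allowance of 0.8 kcal/mol; and the order stands: the lower barrier is the trifluoroacetyl member's at B3LYP/def2-SVP and at B3LYP-D3(BJ)/def2-SVP.

How often such an estimate holds was counted on some computed cases of the class; for further cases it may hold less often.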